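Notes to self on the ring opening `C[c:7]1[c:1](N)[c:6](=O)[c:8]1=O>>C[C:7]([C:1](N)=[C:6]=O)=[C:8]=O`. Start with what the drawing shows. The reactant `C[c:7]1[c:1](N)[c:6](=O)[c:8]1=O` is a four-membered carbon ring. C7 carries a methyl group, C1 carries an amino group, and C6 and C8 each carry a carbonyl oxygen. Going round: C7 is joined to C1, C1 to C6, C6 to C8, and C8 back to C7. The two carbonyl carbons are therefore neighbours, and each of them has one substituted ring carbon on its other side.

The product `C[C:7]([C:1](N)=[C:6]=O)=[C:8]=O` is an open chain. Only one bond of the drawing disappears: C6-C8 breaks. The rest is reshuffling along the chain that remains. C6-C1 rises to a double bond, C8-C7 rises to a double bond, and C1-C7 drops to a single bond. Each former carbonyl carbon ends up doubly bonded on both sides, to its oxygen and to its carbon neighbour, with the amino group still on C1 and the methyl group still on C7. At the saddle point the reacting atoms form a ring of four atoms, namely C1, C6, C8 and C7.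

The saddle point and the minima on both sides of it were optimised at B3LYP-D3(BJ)/def2-SVP, and every other level is a single point on those structures. Questions for this page: how high is the climb at the geometry's own level? What does each other level make of the same climb? How many kcal/mol does the number move from level to level, and in which direction? What does the dispersion term do to it?

Convention before any number: energies are given in electronic energy at B3LYP-D3(BJ)/def2-SVP in the gas phase, unless something else is named, and a barrier is counted from the minimum at the reactant end of the path.

For the opening of the ring, the geometry's own level gives a barrier of 39.2 kcal/mol in electronic energy above the minimum at the reactant end of the path at B3LYP-D3(BJ)/def2-SVP in the gas phase. With the dispersion term left off, the result is a barrier of 39.7 kcal/mol in electronic energy above the minimum at the reactant end of the path at B3LYP/def2-SVP//B3LYP-D3(BJ)/def2-SVP in the gas phase. Next in line comes a barrier of 41.8 kcal/mol in electronic energy above the minimum at the reactant end of the path at M06-2X/def2-TZVP//B3LYP-D3(BJ)/def2-SVP in the gas phase. The last level on my list yields a barrier of 42.5 kcal/mol in electronic energy above the minimum at the reactant end of the path at ωB97M-V/def2-TZVP//B3LYP-D3(BJ)/def2-SVP in the gas phase.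

Now the reaction energies, same order of levels. Between ring and open chain the calculation finds a reaction energy in electronic energy between the minima at the two ends of the path at B3LYP-D3(BJ)/def2-SVP in the gas phase that comes to 28.0 kcal/mol. Dispersion term off, there is a reaction energy in electronic energy between the minima at the two ends of the path at B3LYP/def2-SVP//B3LYP-D3(BJ)/def2-SVP in the gas phase that comes to 28.2 kcal/mol. Then comes a reaction energy in electronic energy between the minima at the two ends of the path at M06-2X/def2-TZVP//B3LYP-D3(BJ)/def2-SVP in the gas phase that comes to 25.0 kcal/mol. Finally there is a reaction energy in electronic energy between the minima at the two ends of the path at ωB97M-V/def2-TZVP//B3LYP-D3(BJ)/def2-SVP in the gas phase that comes to 27.0 kcal/mol.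

Now the shifts in the barrier against the geometry's own level. On the dispersion term: at B3LYP-D3(BJ)/def2-SVP, in electronic energy, the D3(BJ) dispersion term moves the barrier, counted from the minimum at the reactant end of the path, by 0.5 kcal/mol, which counts as about the same. In electronic energy in the gas phase, the change from B3LYP-D3(BJ)/def2-SVP to M06-2X/def2-TZVP//B3LYP-D3(BJ)/def2-SVP raises the barrier, counted from the minimum at the reactant end of the path, by 2.6 kcal/mol. In electronic energy in the gas phase, the change from B3LYP-D3(BJ)/def2-SVP to ωB97M-V/def2-TZVP//B3LYP-D3(BJ)/def2-SVP raises the barrier, counted from the minimum at the reactant end of the path, by 3.2 kcal/mol.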